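Let us start with what the forecaster has in front of it: the structures, the bonds that change, the level of theory, the medium and the questions asked. It sees no number from the calculation, so every length and energy on this board is still hidden from it. We draw the step as `[CH:2]#[N+:6][CH2-:7].Fc1c(F)c(F)c([C:1]#[CH:8])c(F)c1F>>Fc1c(F)c(F)c([C:1]2=[CH:8][CH:2]=[N:6][CH2:7]2)c(F)c1F`. As drawn, from left to right, this step is a 1,3-dipolar cycloaddition of a nitrile ylide to an alkyne. Partner A is `[CH:2]#[N+:6][CH2-:7]`, which bears C2, N6 and C7, and partner B is `[CH:8]#[C:1]c1c(F)c(F)c(F)c(F)c1F`, which bears C1 and C8.

Now we read the drawing. Partner A has a triple bond from C2 to N6, a positive charge on N6 and a negative charge on C7, a methylene end. In partner B, a triple bond joins C1 and C8. C1 carries the ring with five fluorines and C8 carries a hydrogen. C2-C8 and C7-C1 are the two bonds that form. In the product, C1 and C8 are joined by a double bond, and so are C2 and N6. The ring that closes in the drawn product has five members.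

From these structures, the forecaster reasoned that C7 should be a high-lying donor. It thought that the fluorinated ring should pull down the empty orbital of partner B and make that partner a good acceptor. The forecaster concluded that the gap between donor and acceptor should be small and that the barrier should be low. For the lengths, it reasoned that C2-C8 should be the shorter of the two, since the terminal carbon C8 should be reached more easily. The forecaster expected C7-C1 to be longer, with the ring and its ortho fluorines shielding C1. Both distances should sit well above the lengths of the finished bonds. The forecaster concluded that a step with a low barrier and a downhill energy would reach its transition state early.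

We turn to the calculation. What follows is electronic energy at ωB97M-V/def2-TZVP on geometries from B3LYP-D3(BJ)/def2-SVP in the gas phase wherever nothing else is named, with each barrier counted from the complex of the two partners. The separated partners come up for inspection, and the calculation places the HOMO of partner A at -5.8 eV at B3LYP-D3(BJ)/def2-SVP and the LUMO of partner B at -1.8 eV at B3LYP-D3(BJ)/def2-SVP. For the opposite pairing we have the HOMO of partner B at -7.2 eV at B3LYP-D3(BJ)/def2-SVP and the LUMO of partner A at -0.5 eV at B3LYP-D3(BJ)/def2-SVP. The gap from the HOMO of partner A to the LUMO of partner B at B3LYP-D3(BJ)/def2-SVP, 3.9 eV, is smaller than the gap from the HOMO of partner B to the LUMO of partner A at B3LYP-D3(BJ)/def2-SVP, 6.7 eV.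

Next we want the height of the saddle point, and the calculation arrives at a barrier in electronic energy above the complex of the two partners at ωB97M-V/def2-TZVP//B3LYP-D3(BJ)/def2-SVP in the gas phase that comes to 10.8 kcal/mol. The blind forecast of 7.0 kcal/mol for the barrier in electronic energy above the complex of the two partners at ωB97M-V/def2-TZVP//B3LYP-D3(BJ)/def2-SVP in the gas phase was 3.8 kcal/mol too low. Beside it on the board we write a reaction energy of -93.0 kcal/mol in electronic energy between the minima at the two ends of the path at ωB97M-V/def2-TZVP//B3LYP-D3(BJ)/def2-SVP in the gas phase. The path runs in one stage.

Let us look at the forming bonds. The optimised structure has C2-C8 at 2.31 Å at the transition state, beside C2-C8 at 1.46 Å at the product end of the path. The blind forecast of 2.25 Å for C2-C8 at the transition state was 0.06 Å too short, which counts as a hit. The other forming bond has C7-C1 at 2.64 Å, beside C7-C1 at 1.52 Å at the product end of the path. The blind forecast of 2.38 Å for C7-C1 at the transition state was 0.26 Å too short.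

Lengths alone leave us wanting a second measure. By bond order is meant the Wiberg bond order in the IAO basis, by charge the IAO charge, at B3LYP-D3(BJ)/def2-SVP. The forming bonds carry a C2-C8 bond order of 0.26 at the transition state and a C7-C1 bond order of 0.16. Of the bonds present from the start, the calculation has a C8-C1 bond order of 2.57 and an N6-C7 bond order of 1.52. On the charge between the partners, partner A has given up 0.16 e of charge at the transition state, and partner B has taken up 0.16 e of charge at the transition state. At C2 we write down a charge of -0.23 e on C2 at the reactant end of the path and then a charge of -0.10 e on C2 at the transition state.

That leaves the question of where on the path the saddle point stands. C2-C8 stands at 22% of its change in bond order, and C7-C1 stands at 16% of its change in bond order. Next to these we note a synchronicity of 0.82 at the transition state. The two forming bonds have made 19% of their change in bond order on average at the transition state. The blind forecast that the transition state would be early holds: this is an early transition state.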